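In `[CH3:8][OH:6].N#CC/[N:7]=[CH:9]/c1ccccc1>>[CH2:8]=[O:6].N#CC[NH:7][CH2:9]c1ccccc1`, the carbon C8 of methanol, `[CH3:8][OH:6]`, bears three hydrogens and the oxygen O6, and O6 bears the hydrogen H6. The step drawn here, read from left to right, is an uncatalysed transfer of two hydrogens from an alcohol to an imine. Of the three hydrogens on C8, only H8 moves; the two others stay on C8 throughout. The other molecule, `N#CC/[N:7]=[CH:9]/c1ccccc1`, is an imine with the double bond C9-N7. C9 carries a phenyl ring, attached directly, and one hydrogen. N7 carries a cyanomethyl group and bears no hydrogen, and a methylene stands between N7 and the cyano group. The reacting atoms make up two adjacent pairs: C8 and O6 on the alcohol, C9 and N7 on the imine. Two bonds form and two break. The hydrogen on carbon passes to carbon: H8-C8 breaks and H8-C9 forms. The hydrogen on oxygen passes to nitrogen: O6-H6 breaks and H6-N7 forms. In the same step, C8-O6 rises to a double bond and C9-N7 drops to a single bond. The alcohol gives formaldehyde, `[CH2:8]=[O:6]`, with two hydrogens on C8 and none on O6. The imine gives the secondary amine `N#CC[NH:7][CH2:9]c1ccccc1`, in which N7 now bears a hydrogen and C9 is a methylene between N7 and the phenyl ring. The phenyl ring, the cyano group and the methylene next to it stand unchanged on both sides of the reaction as drawn. Barriers from the separated molecules, in electronic energy, in the gas phase, on geometries optimised at B3LYP-D3(BJ)/def2-SVP. From B3LYP-D3(BJ)/def2-SVP to ωB97M-V/def2-TZVP this step's barrier goes from 21.6 kcal/mol to 32.0 kcal/mol: by +10.4 kcal/mol. Eight of ten of the 62 steps of its class computed alike show a move between +10.3 kcal/mol and +12.0 kcal/mol, with a median of +10.7 kcal/mol: this step lies inside that span. Add the class's median to a barrier at B3LYP-D3(BJ)/def2-SVP: in eight of ten or more of these steps the sum lay within 1.3 kcal/mol of the barrier at ωB97M-V/def2-TZVP; on a next step of the class allow for as much. This step's own sum, 32.3 kcal/mol, misses its barrier at ωB97M-V/def2-TZVP by 0.3 kcal/mol: within the allowance; with nothing added the two barriers lie 10.4 kcal/mol apart; this step is one of the 62 steps counted.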